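Which bonds change in the step `O=[S:4]1(=O)[CH2:9][CH:8]=[CH:7][CH2:2]1>>O=[S:4]=O.[CH2:9]=[CH:8][CH:7]=[CH2:2]`, and what margin does a further step of its class need? The bonds C9-S4 and C2-S4 have to break, and no bond between two atoms formerly apart has to be made. The step drawn here, read from left to right, is a cheletropic loss of sulfur dioxide from a 3-sulfolene to a diene. The reactant is a five-membered ring made of S4, C9, C8, C7 and C2. S4 carries two oxygen atoms, each by a double bond, and is bonded in the ring to C9 and C2. Each of these two is a methylene carbon with two hydrogens and no other substituent, while C8 and C7, each with one hydrogen, are joined by the one carbon-carbon double bond of the ring. On the product side stand two separate molecules. One is sulfur dioxide, S4 with its two oxygen atoms and no carbon neighbour. The other is an open chain of four carbons, running C9, C8, C7, C2. In it C9-C8 rises to a double bond, C7-C2 rises to a double bond, and C8-C7 drops to a single bond. All energies are electronic energies in the gas phase; by reaction energy is meant the difference between the separate, relaxed molecules of the two sides; one set of geometries, optimised at B3LYP-D3(BJ)/def2-SVP, serves both levels. For this step the calculation gives a reaction energy of 6.0 kcal/mol at B3LYP-D3(BJ)/def2-SVP and of 16.6 kcal/mol at ωB97M-V/def2-TZVP: a shift of +10.6 kcal/mol. Among the 493 steps counted for this class, the shift has a median of +8.8 kcal/mol, eight of ten from +7.6 kcal/mol to +10.1 kcal/mol; this step, one of those counted, lies over that span. As to a further step of the class, the estimate of the reaction energy at ωB97M-V/def2-TZVP is the value at B3LYP-D3(BJ)/def2-SVP plus 8.8 kcal/mol, allowing 1.3 kcal/mol, as far as that span reaches from the median; what the margin covers is the shift's spread among the counted steps, not the error of either level. For this step the rule yields 6.0 kcal/mol plus 8.8 kcal/mol, that is 14.8 kcal/mol, against 16.6 kcal/mol at ωB97M-V/def2-TZVP, 1.8 kcal/mol away, outside the margin.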